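Which bonds change in `CCO[C:8]1=[C:1](C(=O)OC)[C:9](=[O:10])[C:3](=[O:2])[N:4]1C>>CCO/[C:8]([C:1](C(=O)OC)=[C:9]=[O:10])=[N:4]\C.[C-:3]#[O+:2]`, and how far does the barrier of this step depend on the kind of calculation?

The step drawn here, read from left to right, is a loss of carbon monoxide from a pyrrole-2,3-dione to an imidoylketene.

Two bonds have to break, N4-C3 and C3-C9, and the drawing shows no new connection between atoms. Both of these bonds end at C3, so the two breaks free C3 from the ring, with O2 still on it.

Let us take the reactant slowly. It is a five-membered ring of N4, C3, C9, C1 and C8. N4 bears a methyl group and is bonded to the ring carbons C3 and C8. C3 and C9 are neighbouring carbonyl carbons, C3 carrying O2 and C9 carrying O10. C1 bears the methyl ester group and is joined by a double bond to C8, and C8 bears the ethoxy group.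

On the right of the arrow the ring is gone, and there are two molecules. C3 and O2 leave as carbon monoxide, with C3-O2 drawn triple where the lactam had it double. The other molecule is an open chain. In it, N4-C8 rises to a double bond, an imine carbon that bears the ethoxy group and an imine nitrogen that bears the methyl group. C1-C8 drops to a single bond. C9-C1 rises to a double bond, and C1, C9 and O10 now form a ketene, with the ester group on C1. C9-O10 is drawn double on both sides of the arrow.

Barriers from the reactant at its lowest located minimum, in electronic energy, in the gas phase, on geometries optimised at B3LYP-D3(BJ)/def2-SVP. From M06-2X/def2-TZVP to ωB97M-V/def2-TZVP this step's barrier goes from 43.5 kcal/mol to 43.6 kcal/mol: by +0.1 kcal/mol. The class's own record, 84 steps computed alike: a median move of +0.1 kcal/mol, eight of ten from -0.3 kcal/mol to +0.5 kcal/mol: this step lies inside that span. Between M06-2X/def2-TZVP and ωB97M-V/def2-TZVP the class's median move is small, +0.1 kcal/mol: on a next step of this class computed alike it is the allowance that counts: 0.4 kcal/mol around the barrier at M06-2X/def2-TZVP with the median added, as in eight of ten or more of these steps. For this step too the sum came within the allowance: 43.6 kcal/mol, 0.0 kcal/mol from its barrier at ωB97M-V/def2-TZVP.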